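`C[C@@:4]12[C@H](C3CCC3)C[C@@H:8]([N:6]=[N:7]1)[N:1]=[N:3]2>>C[C:4]1=[N:7][N:6]=[CH:8]C[C@H]1C1CCC1.[N:1]#[N:3]`

`COC(=O)[C@@H]1C[C@H:8]2[N:6]=[N:7][C@:4]1(C)[N:3]=[N:1]2>>COC(=O)[C@@H]1C[CH:8]=[N:6][N:7]=[C:4]1C.[N:1]#[N:3]`

The pair shown is made of two reactions of a single class: each time, from left to right as drawn, a retro-Diels-Alder loss of dinitrogen from the bridged adduct of an azine and an alkene or allene.

The single change between the two structures is one group: a cyclobutyl group in the cyclobutyl member, a methoxycarbonyl group, attached through its carbonyl carbon, in the methoxycarbonyl member. On the left-hand side of each reaction stands one bicyclic molecule, in which three bridges of two atoms each span the two bridgehead carbons. These bridgeheads are C4 and C8. N3 and N1 form one bridge, N7 and N6 another, each a nitrogen-nitrogen double bond, and two carbons form the remaining bridge. On the right-hand side stand two molecules: dinitrogen and a six-membered ring of four carbons and two nitrogens. In both members, the bonds C4-N3 and N1-C8 are gone. N3-N1 rises to a triple bond in the dinitrogen molecule. C4-N7 and C8-N6 each rise to a double bond, and N6-N7 drops to a single bond. The changed group sits on the bridge carbon bonded to C4, next to an atom whose bonds change, and it keeps that place in the ring on the right-hand side. A methylene carbon separates its carbon from C8, so the group stands further off from C8.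

Neither the kind of energy nor the medium changes: each number is an electronic reaction energy in the gas phase; which member has the lower, that is the more negative, reaction energy is said only for differences above 1.0 kcal/mol; one definition serves both members: right-hand side less left-hand side, taken between the separate, relaxed molecules of the two sides; at neither level is a structure relaxed again: reactants and products stand as optimised at B3LYP-D3(BJ)/def2-SVP.

At M06-2X/def2-TZVP, -37.6 kcal/mol is computed as the reaction energy of the cyclobutyl member, -38.8 kcal/mol as that of the methoxycarbonyl member, so that the methoxycarbonyl member lies 1.2 kcal/mol lower.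

At ωB97M-V/def2-TZVP the reaction energy of the cyclobutyl member is -35.8 kcal/mol and that of the methoxycarbonyl member -36.8 kcal/mol; with a difference of 1.0 kcal/mol no lower member is named.

The methoxycarbonyl member's reaction energy less the cyclobutyl member's equals the energy of an exchange on paper, in which the methoxycarbonyl member's reaction runs forwards and the cyclobutyl member's backwards.

From M06-2X/def2-TZVP to ωB97M-V/def2-TZVP, +1.8 kcal/mol is the shift of the cyclobutyl member's reaction energy and +2.0 kcal/mol that of the methoxycarbonyl member's; the difference between the two changes by 0.2 kcal/mol, from -1.2 kcal/mol to -1.0 kcal/mol.

The count for this class covers 416 pairs built from 385 reactions: signs aside, the median is 2.0 kcal/mol for a reaction energy's shift and 0.2 kcal/mol for a difference's change, and 0.3 kcal/mol bounds the change in eight pairs out of ten; 201 pairs can be ranked at M06-2X/def2-TZVP, and at ωB97M-V/def2-TZVP the ranking is unchanged in 183, reversed in none and lost, as too close, in 18; the pairs counted for the class include this pair.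

Given a further pair from this class, the difference at M06-2X/def2-TZVP serves as the estimate at ωB97M-V/def2-TZVP, to within 0.3 kcal/mol eight times out of ten; the ranking is kept in 183 of 201 ranked pairs; single reaction energies are shifted at least twice as much, 2.0 kcal/mol against 0.2 kcal/mol in the median; the accuracy of either level is not what these counts test.

Held against that rule, this pair's difference changes by 0.2 kcal/mol, within the rule's 0.3 kcal/mol; the methoxycarbonyl member lies lower at M06-2X/def2-TZVP, while at ωB97M-V/def2-TZVP no lower member can be named.

How often such an estimate holds was counted on some computed cases of the class; for further cases it may hold less often.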